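`C/[CH:7]=[CH:1]/[CH:9]=[CH2:8].CN(C)C(=O)C[CH:5]=[O:2]`

I start with the ring of six reacting atoms: C7, C1, C9 and C8 from the diene `C/[CH:7]=[CH:1]/[CH:9]=[CH2:8]`, C5 and O2 from the aldehyde `CN(C)C(=O)C[CH:5]=[O:2]`. The whole reaction, with its labels, is `C/[CH:7]=[CH:1]/[CH:9]=[CH2:8].CN(C)C(=O)C[CH:5]=[O:2]>>CN(C)C(=O)C[C@@H:5]1[C@H:7](C)[CH:1]=[CH:9][CH2:8][O:2]1`. Two bonds form: C7-C5 and C8-O2. C5-O2 drops to a single bond. C7-C1 drops to a single bond. C9-C8 drops to a single bond. C1-C9 rises to a double bond. C7 carries a methyl group, and C5 carries a methylene carbon outside the ring.

Now the one change. The diene stays as it is. The dimethylcarbamoyl group on that methylene is swapped for an ethoxy group, which gives the partner `CCOC[CH:5]=[O:2]`. I place the change exactly. The methylene is bonded to C5, an atom of the new bond C7-C5, and the varied group sits on the methylene. The group stands one atom away from the reacting ring.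

That leaves me two questions. How high is the barrier for each member? What happens at the transition state, at C5 and at the other end of the ring?

I fix the convention for the energies. Energies are given in electronic energy at ωB97M-V/def2-TZVP//B3LYP-D3(BJ)/def2-SVP in the gas phase and a barrier is counted from the separated molecules, unless something else is named. In the calculation, going from the dimethylcarbamoyl member to the ethoxy member raises the barrier in electronic energy above the separated molecules at ωB97M-V/def2-TZVP//B3LYP-D3(BJ)/def2-SVP in the gas phase by 1.9 kcal/mol, from 23.5 kcal/mol to 25.4 kcal/mol.

Next I look at each transition state. Bond orders are Wiberg bond orders in the IAO basis and charges are IAO charges, at B3LYP-D3(BJ)/def2-SVP. Where does each one sit along the path? Here the transition state is central in both members.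

I go to the bond at C5, the atom beside the changed methylene. How far has C7-C5 come in each member? Then C8-O2, across the ring: how far has it come? And what charge sits on C7, C8, C5 and O2? The computed structures answer all of these at once: the two members are about the same in the share of its change in bond order that C7-C5 has made, the share of its change in bond order that C8-O2 has made, the charge on C7, the charge on C8, the charge on C5 and the charge on O2, all at the transition state.

Now the end of the step. The products are `C[C@@H:7]1[CH:1]=[CH:9][CH2:8][O:2][C@@H:5]1CC(=O)N(C)C` and `CCOC[C@@H:5]1[O:2][CH2:8][CH:9]=[CH:1][C@@H:7]1C`, each with a ring of six atoms closed through O2. For these two products, the reaction energy in electronic energy between the separate, relaxed molecules of the two sides at ωB97M-V/def2-TZVP//B3LYP-D3(BJ)/def2-SVP in the gas phase for the dimethylcarbamoyl member, -26.8 kcal/mol, and that for the ethoxy member, -26.4 kcal/mol, are about the same.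

One question remains. How far does the effect on the barrier hang on the level of theory? At the level used for the geometries, the barrier in electronic energy above the separated molecules at B3LYP-D3(BJ)/def2-SVP in the gas phase for the dimethylcarbamoyl member, 16.1 kcal/mol, is lower than that for the ethoxy member, 19.2 kcal/mol.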